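`O=[C:5]=[CH:8]F.COC(=O)OC[CH:1]=[O:3]>>COC(=O)OC[C@H:1]1[C@H:8](F)[C:5](=O)[O:3]1`

`C[CH:8]=[C:5]=O.COC(=O)OC[CH:1]=[O:3]>>COC(=O)OC[C@@H:1]1[C@@H:8](C)[C:5](=O)[O:3]1`

The two reactions drawn here belong to one class: read from left to right, each is a [2+2] cycloaddition of a ketene with a carbonyl compound to a beta-lactone.

The single change between the two structures is the group on C8: the fluoro member carries a fluorine atom there, the methyl member a methyl group. In each ketene, C8 also bears one hydrogen atom and is doubly bonded to C5, and C5 has a second double bond, to an oxygen atom that takes part in neither new bond. The other partner is the same molecule in both reactions: an aldehyde with its carbonyl carbon C1 doubly bonded to O3, and with C1 joined through a methylene group to a methyl carbonate. In both reactions two bonds form, C8-C1 and C5-O3. The C8-C5 double bond drops to a single bond, and so does the C1-O3 double bond; as drawn, neither reaction breaks a bond outright. The changed group stands directly on C8, an atom that gains a bond. Each product is a beta-lactone with a four-membered ring that contains one oxygen atom. In that ring, O3 links C1 to C5, C5 keeps its carbonyl oxygen, C8 keeps the fluorine atom or the methyl group, and C1 keeps the carbonate side chain.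

The barriers are told at B3LYP-D3(BJ)/def2-SVP, in the gas phase, all of them; two barriers that lie 1.0 kcal/mol or less apart count as too close to call; the two barriers have one kind of zero: the separated molecules; each structure is optimised at B3LYP-D3(BJ)/def2-SVP, and the harmonic frequencies are computed on it at the same level; a zero-point-corrected energy holds the electronic energy and the zero-point energy of the harmonic vibrations.

In electronic energy the calculation gives 7.6 kcal/mol for the fluoro member and 17.8 kcal/mol for the methyl member; between the two lies a gap of 10.2 kcal/mol, the fluoro member being the lower.

For the fluoro member the barrier in the zero-point-corrected energy is 9.3 kcal/mol, for the methyl member it is 19.4 kcal/mol: the two lie 10.1 kcal/mol apart, and the fluoro member has the lower barrier.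

The fluoro member's barrier moves by +1.7 kcal/mol from electronic energy to the zero-point-corrected energy, the methyl member's by +1.6 kcal/mol; with its sign, as the methyl member's barrier less the fluoro member's, the gap reads +10.2 kcal/mol and then +10.1 kcal/mol: a move of 0.1 kcal/mol.

Across 461 counted pairs of 357 reactions in this class, a barrier's move has a median size of 1.6 kcal/mol, a gap's move one of 0.1 kcal/mol, and eight of ten gaps move by no more than 0.3 kcal/mol; the order that is called in electronic energy, in 338 pairs, stands in the zero-point-corrected energy in 333, is turned round in none and is too close to call in 5; this pair is among those counted.

Turning to a further pair of the class, take the gap in electronic energy as the estimate of the gap in the zero-point-corrected energy, usually to within 0.3 kcal/mol; a single barrier is another matter: its median move, 1.6 kcal/mol, is at least twice the gap's, 0.1 kcal/mol; these numbers leave aside how near the harmonic treatment comes to the truth.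

Worked on this pair: a move of 0.1 kcal/mol, within the 0.3 kcal/mol that eight of ten keep; the pair's order holds: the fluoro member has the lower barrier in electronic energy and in the zero-point-corrected energy.

How often such an estimate holds was counted on some computed cases of the class; for further cases it may hold less often.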